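Start with what is drawn. The reactant is `C[O:3][C:9](=O)/[N:2]=[C:7](/C)O`. The methoxy oxygen O3 sits on C9, the carbon that also carries a doubly bonded oxygen and is tied to nitrogen N2. N2 in turn is doubly bonded to C7, and C7 carries a methyl group and a hydroxyl group. In the product, `C[O:3][C:7](C)(O)[N:2]=[C:9]=O`, the methoxy group has moved across. C7-O3 forms and C9-O3 breaks. C7-N2 drops to a single bond, and C9-N2 rises to a double bond. C7 ends up with four single bonds: to methoxy, hydroxyl, methyl and N2. C9 is left between N2 and its oxygen with a double bond on either side. The reacting atoms O3, C9, N2 and C7 form a ring of four atoms at the transition state.

What would one expect from these drawings alone? The forecaster reasoned that a shift through so small a ring would be costly. It reasoned that the lone pair on O3 would have to reach C7 from an awkward direction. Against this, the forecaster judged O3 to be a willing migrating group, and it judged C7 to be ready to accept it. From this balance the forecaster expected a demanding barrier. The forecaster thought the product would lie above the reactant in energy, so it expected a late transition state. The forecaster pictured the attack of O3 on C7 as the opening move, and it reasoned that the old bond to C9 should give way only once C9 had taken on cumulene character. It still expected one continuous motion with no intermediate.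

Now to the computed path, followed from the reactant end. Two conventions come before the numbers: what follows is electronic energy at B3LYP-D3(BJ)/def2-SVP in the gas phase wherever nothing else is named, with each barrier counted from the minimum at the reactant end of the path, and charges are IAO charges and bond orders are Wiberg bond orders in the IAO basis.

The thing to look at near the start of the stretch is where O3 stands between its two carbons: at 1% of the stretch of the path in which the bonds change the electronic energy at B3LYP-D3(BJ)/def2-SVP in the gas phase is 17.1 kcal/mol above the minimum at the reactant end of the path, with C7-O3 at 2.54 Å (bond order 0.02), C9-O3 at 1.39 Å (0.96).

Next, where is the top of the hill? The calculation answers that the transition state lies at 69% of the stretch of the path in which the bonds change. O3 is held between both carbons there: at 69% of the stretch of the path in which the bonds change the electronic energy at B3LYP-D3(BJ)/def2-SVP in the gas phase is 38.4 kcal/mol above the minimum at the reactant end of the path, with C7-O3 at 1.86 Å (bond order 0.41), C9-O3 at 1.64 Å (0.58). On position, the blind forecast that the transition state would be late does not hold: judged by how far the bond changes have come, the transition state is central.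

How high is the top? The path itself has a 38.4 kcal/mol barrier in electronic energy above the minimum at the reactant end of the path at B3LYP-D3(BJ)/def2-SVP in the gas phase. A single-point check on the same geometries comes out as a 39.8 kcal/mol barrier in electronic energy above the minimum at the reactant end of the path at ωB97M-V/def2-TZVP//B3LYP-D3(BJ)/def2-SVP in the gas phase. For the height, the blind forecast of 38.0 kcal/mol for the barrier in electronic energy above the minimum at the reactant end of the path at B3LYP-D3(BJ)/def2-SVP in the gas phase was 0.4 kcal/mol too low, which counts as a hit.

Do the two bonds to O3 change one by one? For the new bond, C7-O3 reaches half of its change at 72% of the stretch of the path in which the bonds change. For the old one, C9-O3 reaches half of its change at 71% of that stretch. As to the sequence, the blind forecast that C7-O3 would change before C9-O3 along the path stays open: the calculation does not settle it.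

The forecast that the path would run in one stage holds: the path has a single stage.

What remains is the product end, where the methoxy oxygen and its two carbons are again the atoms to look at: at 100% of the stretch of the path in which the bonds change the electronic energy at B3LYP-D3(BJ)/def2-SVP in the gas phase is 18.9 kcal/mol above the minimum at the reactant end of the path, with C7-O3 at 1.45 Å (bond order 0.88), C9-O3 at 2.23 Å (0.04).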